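Take the step as drawn: `c1ccc([SiH2:6][CH2:1][C:8]#[N:2])cc1>>c1ccc([SiH2:6][N:2]=[C:8]=[CH2:1])cc1`. On the left, silicon Si6 carries a benzene ring and two hydrogens, and its fourth bond runs to C1, a methylene carbon. Next to C1 stands C8, the carbon of the cyano group, and N2 sits at the end of that group, bonded to C8 alone. On the right, the same silicon, with the same ring and the same two hydrogens, stands on N2. C1 is now a methylene end joined to C8, and C8 has a double bond on each side.

As drawn, from left to right, this step is a 1,3 shift of silicon from carbon to nitrogen in alpha-silyl nitriles.

Getting from left to right, Si6-N2 forms and Si6-C1 breaks. C1-C8 rises to a double bond. C8-N2 is drawn triple on the left and double on the right. The silicon has to travel from one end of the chain C1, C8, N2 to the other.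

The saddle point and the minima on both sides were optimised at B3LYP-D3(BJ)/def2-SVP, and every other level here is a single point on those structures. A reader planning around this step has three plain questions. How high is the climb to the saddle point? How far does that number differ from level to level? And where does the product stand against the reactant at each level?

Note that energies are given in electronic energy at B3LYP-D3(BJ)/def2-SVP in the gas phase, unless something else is named, and a barrier is counted from the reactant at its lowest located minimum. For the silicon move itself, the calculation has a 54.8 kcal/mol barrier in electronic energy above the reactant at its lowest located minimum at B3LYP-D3(BJ)/def2-SVP in the gas phase. The first single point shows a 55.1 kcal/mol barrier in electronic energy above the reactant at its lowest located minimum at B3LYP/def2-SVP//B3LYP-D3(BJ)/def2-SVP in the gas phase. The second single point gives a 53.2 kcal/mol barrier in electronic energy above the reactant at its lowest located minimum at M06-2X/6-31G(d)//B3LYP-D3(BJ)/def2-SVP in the gas phase. The third has a 56.9 kcal/mol barrier in electronic energy above the reactant at its lowest located minimum at ωB97X-D/6-311+G(d,p)//B3LYP-D3(BJ)/def2-SVP in the gas phase.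

Now the two ends of the step, reactant against product. The optimised minima carry a reaction energy in electronic energy between the reactant and the product, each at its lowest located minimum at B3LYP-D3(BJ)/def2-SVP in the gas phase that comes to 8.9 kcal/mol. The first single point gives a reaction energy in electronic energy between the reactant and the product, each at its lowest located minimum at B3LYP/def2-SVP//B3LYP-D3(BJ)/def2-SVP in the gas phase that comes to 7.4 kcal/mol. The other two give a reaction energy in electronic energy between the reactant and the product, each at its lowest located minimum at M06-2X/6-31G(d)//B3LYP-D3(BJ)/def2-SVP in the gas phase that comes to 12.8 kcal/mol, and a reaction energy in electronic energy between the reactant and the product, each at its lowest located minimum at ωB97X-D/6-311+G(d,p)//B3LYP-D3(BJ)/def2-SVP in the gas phase that comes to 12.4 kcal/mol.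

Back to the climb, taking the single points in the same order: how far does each one sit from the level of the structures? For the first, set against B3LYP-D3(BJ)/def2-SVP, B3LYP/def2-SVP//B3LYP-D3(BJ)/def2-SVP moves the barrier, counted from the reactant at its lowest located minimum, by 0.3 kcal/mol, which counts as about the same, both in electronic energy in the gas phase. For the second, set against B3LYP-D3(BJ)/def2-SVP, M06-2X/6-31G(d)//B3LYP-D3(BJ)/def2-SVP lowers the barrier, counted from the reactant at its lowest located minimum, by 1.6 kcal/mol, both in electronic energy in the gas phase. And for the third, set against B3LYP-D3(BJ)/def2-SVP, ωB97X-D/6-311+G(d,p)//B3LYP-D3(BJ)/def2-SVP raises the barrier, counted from the reactant at its lowest located minimum, by 2.1 kcal/mol, both in electronic energy in the gas phase.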